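How high is the barrier of this cycloaddition, and what does "the barrier" mean when one saddle point can be quoted with several numbers?

Several correct numbers exist, so let us start from the drawing and take them in turn. The step as drawn is `FC(F)(F)[C:8]([CH:6]=[CH2:1])=[CH2:2].C[C:9](C(=O)C(F)(F)F)=[CH2:5]>>C[C@:9]1(C(=O)C(F)(F)F)[CH2:2][C:8](C(F)(F)F)=[CH:6][CH2:1][CH2:5]1`. In the first molecule a trifluoromethyl group sits on C8, right beside the methylene end C2, while C1 is the other methylene end, joined to C6. In the second molecule C9 carries a methyl group and a trifluoroacetyl group, and C5 is a bare methylene end. Two bonds form, C1-C5 and C2-C9, closing a six-membered ring. C6-C8 rises to a double bond, while C1-C6, C8-C2 and C5-C9 each drop to a single bond. The step drawn here, read from left to right, is a Diels-Alder reaction. The saddle point discussed here is endo, with the trifluoroacetyl carbonyl group s-cis to the reacting C5-C9 double bond.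

From the structures alone, the forecaster reasoned that the trifluoroacetyl group would strongly activate the dienophile. It reasoned that the trifluoromethyl group would deactivate the diene, which would leave the electronic match only moderate. The forecaster argued that the two groups on C9 would hinder the forming bond there. A new quaternary centre at C9 should add a further cost to the barrier. The forecaster also reasoned that trading two pi bonds for two sigma bonds would make the step exothermic, but that the quaternary centre and the fluorinated substituents would reduce the gain somewhat.

Now for the numbers. Energies are given in electronic energy at ωB97M-V/def2-TZVP//B3LYP-D3(BJ)/def2-SVP in the gas phase and a barrier is counted from the separated molecules, unless something else is named. In the calculation, this saddle point has a barrier of 15.1 kcal/mol at ωB97M-V/def2-TZVP//B3LYP-D3(BJ)/def2-SVP in the gas phase, in electronic energy, above the separated molecules. The blind forecast of 22.5 kcal/mol for the barrier in electronic energy above the separated molecules at ωB97M-V/def2-TZVP//B3LYP-D3(BJ)/def2-SVP in the gas phase lies 7.4 kcal/mol over the calculated value.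

Next comes the level of theory. One set of structures, the saddle point and the minima on both sides as optimised at B3LYP-D3(BJ)/def2-SVP, gives a barrier in electronic energy above the separated molecules in the gas phase of 6.7 kcal/mol at B3LYP-D3(BJ)/def2-SVP, 10.0 kcal/mol at M06-2X/6-31G(d), 14.9 kcal/mol at M06-2X/def2-TZVP, 16.2 kcal/mol at ωB97X-D/def2-TZVP and 15.1 kcal/mol at ωB97M-V/def2-TZVP. Each of these can be set against the level of the geometries. In electronic energy in the gas phase, the change from B3LYP-D3(BJ)/def2-SVP to M06-2X/6-31G(d)//B3LYP-D3(BJ)/def2-SVP raises the barrier, counted from the separated molecules, by 3.3 kcal/mol. Likewise, in electronic energy in the gas phase, the change from B3LYP-D3(BJ)/def2-SVP to M06-2X/def2-TZVP//B3LYP-D3(BJ)/def2-SVP raises the barrier, counted from the separated molecules, by 8.2 kcal/mol. In the same way, in electronic energy in the gas phase, the change from B3LYP-D3(BJ)/def2-SVP to ωB97X-D/def2-TZVP//B3LYP-D3(BJ)/def2-SVP raises the barrier, counted from the separated molecules, by 9.5 kcal/mol.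

The medium can be changed as well. Going from the gas phase to a conductor-like polarizable continuum model of acetonitrile at B3LYP-D3(BJ)/def2-SVP, in electronic energy, lowers the barrier, counted from the separated molecules, by 1.4 kcal/mol, and going from the gas phase to the SMD (solvation model based on density) continuum model of acetonitrile at B3LYP-D3(BJ)/def2-SVP, in electronic energy, lowers the barrier, counted from the separated molecules, by 2.1 kcal/mol. For the other solvent, going from the gas phase to a conductor-like polarizable continuum model of toluene at B3LYP-D3(BJ)/def2-SVP, in electronic energy, moves the barrier, counted from the separated molecules, by 0.6 kcal/mol: the two values count as about the same, and going from the gas phase to the SMD (solvation model based on density) continuum model of toluene at B3LYP-D3(BJ)/def2-SVP, in electronic energy, moves the barrier, counted from the separated molecules, by 0.5 kcal/mol: the two values count as about the same.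

Where does the step lead? The calculation yields a reaction energy of -43.8 kcal/mol at ωB97M-V/def2-TZVP//B3LYP-D3(BJ)/def2-SVP in the gas phase, in electronic energy, between the minima at the two ends of the path. It also yields a reaction energy of -41.0 kcal/mol at B3LYP-D3(BJ)/def2-SVP in the gas phase, in electronic energy, between the minima at the two ends of the path. The step has a reaction energy of -46.5 kcal/mol at ωB97M-V/def2-TZVP//B3LYP-D3(BJ)/def2-SVP in the gas phase, in electronic energy, between the separate, relaxed molecules of the two sides. The blind forecast of -36.0 kcal/mol for the reaction energy in electronic energy between the separate, relaxed molecules of the two sides at ωB97M-V/def2-TZVP//B3LYP-D3(BJ)/def2-SVP in the gas phase lies 10.5 kcal/mol over the calculated value.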